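Look at the two molecules with me, and start with what sits on the reacting atoms. In `c1ccc([C:2]#[N+:4][S-:8])cc1` you see a phenyl ring on C2, and C2 is joined through N4 to S8; as drawn, S8 carries the formal negative charge and N4 the positive one. In `Fc1c(F)c(F)c([C:9]#[CH:7])c(F)c1F` you see a pentafluorophenyl ring on C9, so both ring carbons next to the one bound to C9 carry fluorine. C9 is triply bonded to C7, and C7 is the terminal carbon with its one hydrogen. The whole step as drawn reads `c1ccc([C:2]#[N+:4][S-:8])cc1.Fc1c(F)c(F)c([C:9]#[CH:7])c(F)c1F>>Fc1c(F)c(F)c(-[c:9]2[s:8][n:4][c:2](-c3ccccc3)[cH:7]2)c(F)c1F`.

As drawn, from left to right, this step is a 1,3-dipolar cycloaddition of a nitrile sulfide to an alkyne.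

Now read the right-hand side against the left. Two bonds form, C2-C7 and S8-C9. The drawing tells you which end goes where: C7, the carbon with the hydrogen, is joined to C2, and C9, the carbon with the fluorinated ring, is joined to S8. Walk round the new ring and you pass S8, N4, C2, C7 and C9, five atoms in all. The phenyl ring stays on C2 and the pentafluorophenyl ring stays on C9, so C7 and its hydrogen stand between the two carbons that bear these rings. C2-N4 is drawn triple on the left and is a ring bond on the right, and the same goes for C7-C9.

Fix the conventions now: unless the sentence names something else, read every energy as electronic energy at B3LYP-D3(BJ)/def2-SVP in the gas phase and every barrier as measured from the complex of the two partners. Also, bond orders are Wiberg bond orders in the IAO basis and charges are IAO charges.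

So follow the path from the reactant end, and ask yourself: where does the transition state lie? The transition state lies at 20% of the stretch of the path in which the bonds change. Keep your eye on C2-C7 and S8-C9 here: the point at 20% of the stretch of the path in which the bonds change has an electronic energy at B3LYP-D3(BJ)/def2-SVP in the gas phase of 16.1 kcal/mol above the complex of the two partners, with 2.22 Å for C2-C7 (bond order 0.26), 2.89 Å for S8-C9 (0.17).

How high is the climb? The calculation gives a barrier of 16.1 kcal/mol at B3LYP-D3(BJ)/def2-SVP in the gas phase, in electronic energy, above the complex of the two partners. Right beside it stands a barrier of 18.4 kcal/mol at ωB97M-V/def2-TZVP//B3LYP-D3(BJ)/def2-SVP in the gas phase, in electronic energy, above the complex of the two partners.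

Is this transition state early or late? Early or late is judged here by the bond orders: on average the two forming bonds have come 18% of their way at the transition state (early under 40%, late over 60%), which makes it early; the place on the way, in per cent of the stretch, is a second measure.

Along the path the bonds change in one stage.

Now go on along the path and look again at C2-C7 and S8-C9: the point at 50% of the stretch of the path in which the bonds change has an electronic energy at B3LYP-D3(BJ)/def2-SVP in the gas phase of 3.4 kcal/mol below the complex of the two partners, with 1.70 Å for C2-C7 (bond order 0.86), 2.63 Å for S8-C9 (0.53).

The point at 50% of that stretch is not the path's end: its energy stands 67.1 kcal/mol above the minimum at the product end of the path. Across the whole step, the calculation finds a -70.5 kcal/mol reaction energy at B3LYP-D3(BJ)/def2-SVP in the gas phase, in electronic energy, between the minima at the two ends of the path.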